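Phenyl member: `c1ccc([C:3]([O:2][CH2:9][CH:8]=[CH2:4])=[S:6])cc1>>c1ccc([C:3](=[O:2])[S:6][CH2:4][CH:8]=[CH2:9])cc1`. 4-nitrophenyl member: `O=[N+]([O-])c1ccc([C:3]([O:2][CH2:9][CH:8]=[CH2:4])=[S:6])cc1>>O=[N+]([O-])c1ccc([C:3](=[O:2])[S:6][CH2:4][CH:8]=[CH2:9])cc1`. Read from left to right, both reactions drawn here are of one class: each is a [3,3] rearrangement of an O-allylic thiono compound to the S-allylic thiolo compound, drawn as one step.

The single change between the two structures is one nitro group on the benzene ring. The phenyl member has a hydrogen on the ring carbon opposite the carbon bonded to C3, and the 4-nitrophenyl member has the nitro group in that spot. Everything else in the two drawings is identical, labels included, so one account covers both.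

Each reactant has C3 bonded to its aryl ring, double-bonded to S6 and single-bonded to O2. O2 carries an allyl chain: C9 is the methylene on oxygen, C8 is the middle carbon, and C4 is the terminal methylene, with a double bond between C8 and C4.

S6-C4 forms and O2-C9 breaks. Around the chain, C8-C4 drops to a single bond and C9-C8 rises to a double bond. On the other side, S6-C3 drops to a single bond and C3-O2 rises to a double bond. The reacting atoms make a ring of six: C3, O2, C9, C8, C4, S6.

The aryl ring hangs on C3, an atom of that ring, and C3 keeps its three neighbours. The nitro group sits further off, out on the aryl ring.

Each product has C3 as a carbonyl carbon, double-bonded to O2, with S6 single-bonded to C3. The allyl chain now sits on sulfur through C4, and C9 is the terminal methylene.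

For either member a barrier is the height above the reactant at its lowest located minimum; all barriers here are electronic energies in the gas phase; a gap is called only where it is larger than 1.0 kcal/mol; the geometries come from B3LYP-D3(BJ)/def2-SVP for both levels. At B3LYP-D3(BJ)/def2-SVP the calculation gives 28.3 kcal/mol for the phenyl member and 27.6 kcal/mol for the 4-nitrophenyl member, a gap of 0.7 kcal/mol: too close to call. At ωB97M-V/def2-TZVP, the phenyl member has a barrier of 32.8 kcal/mol and the 4-nitrophenyl member one of 31.6 kcal/mol; between the two lies a gap of 1.2 kcal/mol, the 4-nitrophenyl member being the lower. Between B3LYP-D3(BJ)/def2-SVP and ωB97M-V/def2-TZVP the two barriers move by +4.5 kcal/mol (the phenyl member) and +4.0 kcal/mol (the 4-nitrophenyl member); the 4-nitrophenyl member's barrier less the phenyl member's makes a gap of -0.7 kcal/mol before the change and of -1.2 kcal/mol after, a move of 0.5 kcal/mol. Taking the counted pairs of the class together, 143 pairs of 121 reactions, the sizes of the moves have these medians: 5.1 kcal/mol for a barrier, 0.4 kcal/mol for a gap; for eight of ten gaps the move is 0.8 kcal/mol or less; where the gap is called at B3LYP-D3(BJ)/def2-SVP, in 79 pairs, the order holds at ωB97M-V/def2-TZVP in 68, turns in none and is too close to call in 11; the count takes in this pair too. When a further pair of the class is taken up, carry the gap over from B3LYP-D3(BJ)/def2-SVP to ωB97M-V/def2-TZVP unchanged and allow 0.8 kcal/mol, which covers eight cases of ten; the barriers themselves move at least twice as far: 5.1 kcal/mol in the median against 0.4 kcal/mol; these numbers leave aside how near either level comes to the truth. The gap of this pair moves by 0.5 kcal/mol, which lies within the 0.8 kcal/mol that covers eight cases of ten; and an order that cannot be called at B3LYP-D3(BJ)/def2-SVP is called at ωB97M-V/def2-TZVP: the lower barrier is the 4-nitrophenyl member's.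

How often such an estimate holds was counted on some computed cases of the class; for further cases it may hold less often.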